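How does the barrier of this rearrangement differ between two kinds of calculation, and what do I allow for on a next step of the same sort?

Start with what the drawing shows: `C[O:5][CH2:1][C@@H:6](C)[NH:3]C>>C[O:5][C@@H:6](C)[CH2:1][NH:3]C`. The ether oxygen O5, which bears a methyl group, sits on the methylene carbon C1. Next to C1 stands C6, a stereocentre that bears a methyl group, one hydrogen and the amine nitrogen N3, and N3 in turn bears a methyl group and one hydrogen. In this step a carbon-nitrogen bond forms, a carbon-oxygen bond forms, a carbon-nitrogen bond breaks and a carbon-oxygen bond breaks; the steps of its class, steps that start from one molecule, taken from two public data sets and computed anew, all share this pattern of bonds between the same elements. Of a structure only the changing bonds, and which of them have an atom in common, decide on membership; 10 non-hydrogen atoms is the largest member's size.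

Read as a whole, the reactant is a three-carbon chain with a methyl ether at one end and a secondary amine on the middle carbon. C1-O5 breaks at the methylene carbon and C6-N3 breaks at the stereocentre, while C1-N3 forms and C6-O5 forms in the same step. At the saddle point the reacting atoms C1, C6, N3 and O5 form a ring of four atoms. The product is an isomer of the reactant, with the secondary amine at the end of the chain and the methyl ether on the middle carbon: C1 now bears N3, C6 and two hydrogens, and C6 now bears O5, C1, a methyl group and one hydrogen.

Counted from the minimum at the reactant end of the path: electronic energies, gas phase, geometries from B3LYP-D3(BJ)/def2-SVP throughout. This step's barrier reads 80.8 kcal/mol at M06-2X/def2-TZVP and 79.8 kcal/mol at ωB97M-V/def2-TZVP, a move by -1.0 kcal/mol. The class's own record, 107 steps computed alike: a median move of -2.1 kcal/mol, eight of ten from -3.6 kcal/mol to -0.8 kcal/mol: this step lies inside that span. Take the barrier at M06-2X/def2-TZVP of a next step computed alike and add the median of its class; the barrier at ωB97M-V/def2-TZVP should lie within 1.5 kcal/mol of that: of the steps counted, eight of ten or more bear that out. Left as it stands, this step's 80.8 kcal/mol at M06-2X/def2-TZVP lies 1.0 kcal/mol from its barrier at ωB97M-V/def2-TZVP; adding the median gives 78.7 kcal/mol and leaves 1.1 kcal/mol: within the allowance; for this one step adding the median widens the miss. The 107 steps counted include this step.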